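Student: How do I estimate the barrier and the saddle-point geometry when a molecule throws out a two-carbon piece from its middle?

Here is the problem as it is set. The reaction is `[H]/N=[C:8](N)/[C:9](=N/[H])[CH2:1][C:5](C)=O>>N=[C:9]=[CH2:1].[H]/N=[C:8](\N)[C:5](C)=O`. Give the barrier above the reactant and the distances C8-C5, C1-C5 and C8-C9 at the transition state. The energies are electronic energies at B3LYP-D3/TZVP in the gas phase, each side as the set optimised it, each molecule on its own: the energies and the saddle point come from the RGD1 data set, which assigned the saddle point to this reaction with a trained classifier and reports no path followed from it at a DFT level. Ours are the bond orders (Wiberg, IAO basis) and the IAO charges, at B3LYP-D3(BJ)/def2-SVP on the set's geometries.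

Begin with the drawn structures. In the reactant, C9 sits between C8 and C1, and C1 carries the acetyl carbon C5. In the products, C9 and C1 belong to one molecule, while C8 and C5 are bonded to each other in the second. So C8-C5 forms, C1-C5 breaks and C8-C9 breaks. The reacting atoms C1, C5, C8 and C9 form a ring of four atoms at the transition state.

Now to what one would expect without a computer. The forecaster reasoned that two carbon-carbon bonds are given up for one new one and a new pi bond in a cumulated fragment. It reasoned that no hydrogen moves and that nothing smooths a four-centre reorganisation, so the barrier should be very high. The forecaster thought that the acyl carbon could accept density from C8 and that the amino group could support C8, so the barrier should stay below that of homolysis. The forecaster pictured C5 as bridging, with C1-C5 expected to be strongly stretched. It reasoned that C8-C9 should also be clearly broken, and stretched a little beyond C1-C5.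

How high is the climb? The calculation gives a barrier of 77.8 kcal/mol above the reactant. On that height, the blind forecast of 90.0 kcal/mol for the barrier was 12.2 kcal/mol too high. The two sides differ by a reaction energy of 26.9 kcal/mol. For the way back there is a reverse barrier of 51.0 kcal/mol above the separate products.

How far apart are the atoms? The optimised saddle point has C8-C5 at 1.89 Å and C1-C5 at 1.61 Å and C8-C9 at 2.19 Å at the transition state. The forecast of 2.10 Å for C1-C5 was 0.49 Å too long. As for the bond between the two imine carbons, the forecast of 2.20 Å for C8-C9 was 0.01 Å too long, which counts as a hit. The bond orders speak to the same pair: the bond order of C1-C5 at the transition state, 0.81, is larger than that of C8-C9, 0.23. In shares of change, C1-C5 has made 17% of its change in bond order at the transition state, and C8-C9 has made 76% of its change in bond order.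

The answer: a barrier of 77.8 kcal/mol above the reactant at B3LYP-D3/TZVP; C8-C5 at 1.89 Å and C1-C5 at 1.61 Å and C8-C9 at 2.19 Å at the transition state.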